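`NC(=O)[CH2:3]/[CH:5]=[CH:2]\[CH:10]=[CH:4]/[CH:9]=[CH2:8]>>NC(=O)/[CH:3]=[CH:5]/[CH:2]=[CH:10]\[CH:4]=[CH:9]/[CH3:8]`

`O=[N+]([O-])c1cccc([CH2:3]/[CH:5]=[CH:2]\[CH:10]=[CH:4]/[CH:9]=[CH2:8])c1>>O=[N+]([O-])c1cccc(/[CH:3]=[CH:5]/[CH:2]=[CH:10]\[CH:4]=[CH:9]/[CH3:8])c1`

The two reactions shown share their class: either one, taken from left to right as drawn, is a [1,7]-sigmatropic hydrogen shift.

One change separates the two structures: the group on C3, a carbamoyl group in the carbamoyl member and a 3-nitrophenyl ring in the 3-nitrophenyl member. Everything else in the drawing is shared, so one account covers both. Left-hand side: an open chain of seven carbons, running C3, C5, C2, C10, C4, C9, C8, with three double bonds along it. C3 is the saturated end and carries two hydrogens, one of them H3, plus the group. C8 is a methylene end. Right-hand side: the same seven carbons, with C8 now a methyl end that holds the former H3, and C3 a doubly bonded carbon with one hydrogen and the group.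

New on the right: the H3-C8 bond forms, and C3-C5, C2-C10 and C4-C9 each rises to a double bond. Gone from the left: the H3-C3 bond breaks, and C5-C2, C10-C4 and C9-C8 each drops to a single bond.

Where the group sits: on C3 on both sides, directly on an atom whose bonds change. In the carbamoyl member, C3 is joined to the carbonyl carbon, and that carbon holds the oxygen and the nitrogen. In the 3-nitrophenyl member, C3 is joined to a ring carbon, and the nitro group stands further off, at the ring position meta to that carbon.

Two reaction energies within 1.0 kcal/mol of each other are too close to call; otherwise the more negative one is named as the lower; at neither level is a structure relaxed again: reactants and products stand as optimised at B3LYP-D3(BJ)/def2-SVP; neither the kind of energy nor the medium changes: each number is an electronic reaction energy in the gas phase; either member's reaction energy is a difference between the reactant and the product, each at its lowest located minimum: right-hand side less left-hand side.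

At B3LYP-D3(BJ)/def2-SVP, -5.1 kcal/mol is computed as the reaction energy of the carbamoyl member, -7.8 kcal/mol as that of the 3-nitrophenyl member, so that the 3-nitrophenyl member lies 2.7 kcal/mol lower.

The reaction energies at ωB97M-V/def2-TZVP are -3.2 kcal/mol (the carbamoyl member) and -4.6 kcal/mol (the 3-nitrophenyl member); the two differ by 1.4 kcal/mol, with the 3-nitrophenyl member the lower.

Run the 3-nitrophenyl member's reaction forwards and the carbamoyl member's backwards, on paper: the energy of that exchange is the 3-nitrophenyl member's reaction energy less the carbamoyl member's.

The shifts from B3LYP-D3(BJ)/def2-SVP to ωB97M-V/def2-TZVP are +1.9 kcal/mol (the carbamoyl member) and +3.2 kcal/mol (the 3-nitrophenyl member); the difference was -2.7 kcal/mol and becomes -1.4 kcal/mol: a change of 1.3 kcal/mol.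

From 66 reactions of this class 164 pairs were formed and counted: one reaction energy shifts by 0.7 kcal/mol and a pair's difference by 1.2 kcal/mol (median sizes); in eight pairs out of ten the difference changes by 2.3 kcal/mol at most; ranking is possible at B3LYP-D3(BJ)/def2-SVP for 96 pairs: at ωB97M-V/def2-TZVP the ranking comes out the same in 80, opposite in none, too close to call in 16; that count includes this pair.

On a further pair from this class, carry the difference at B3LYP-D3(BJ)/def2-SVP over unchanged; eight times out of ten the difference at ωB97M-V/def2-TZVP lies within 2.3 kcal/mol of that; the ranking is kept in 80 of 96 ranked pairs; in this class one reaction energy alone shifts no more than a difference changes: 0.7 kcal/mol against 1.2 kcal/mol in the median; agreement between the two settings is counted; the accuracy of either level is a separate matter.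

Carried over unchanged, this pair's difference would be off by 1.3 kcal/mol, within the 2.3 kcal/mol allowed; at B3LYP-D3(BJ)/def2-SVP as at ωB97M-V/def2-TZVP, the lower reaction energy belongs to the 3-nitrophenyl member.

How often such an estimate holds was counted on some computed cases of the class; for further cases it may hold less often.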